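`COc1ccc(/[N:1]=[CH:3]/[C:6](C)=[N+:7]=[N-:5])cc1`

A student asks: when the group on N1 of this chain is changed, how high is the barrier to ring closure, and what else changes from member to member along with it?

The one position that varies is the group on N1, and five groups are tried there: 4-methoxyphenyl, tert-butyl, 4-pyridyl, 4-nitrophenyl and 4-methylphenyl. Let us begin with what the five share, taking the 4-methoxyphenyl member as the example: `COc1ccc(/[N:1]=[CH:3]/[C:6](C)=[N+:7]=[N-:5])cc1>>COc1ccc(-[n:1]2[cH:3][c:6](C)[n:7][n:5]2)cc1`. Read the left side along the chain, atom by atom. N1 carries the group that varies and is double-bonded to C3. C3 bears one hydrogen and is single-bonded to C6. C6 bears a methyl group and is double-bonded to N7, and N7 is double-bonded to N5. As drawn, N7 has a formal positive charge, N5 has a formal negative charge, and N1 has no formal charge.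

The two ends of this chain now meet. In every member N1-N5 is the new bond, and no bond breaks as drawn. N1-C3 and C6-N7 drop to single bonds, and C3-C6 rises to a double bond. The product is a five-membered ring of three nitrogens and two carbons, with the methyl group on one ring carbon, a hydrogen on the other, and the group that varies on a ring nitrogen.

What differs between the members, and where does it sit? The group stands directly on N1, one of the two atoms of the new bond. The rest of the chain, C3, C6, N7 and N5 with the methyl group on C6, is the same in all five. The groups themselves fall into three kinds. In three members N1 holds a benzene ring, and each of these rings has a further group opposite the carbon bonded to N1: a methoxy group in `COc1ccc(/[N:1]=[CH:3]/[C:6](C)=[N+:7]=[N-:5])cc1`, a methyl group in `C[C:6](/[CH:3]=[N:1]/c1ccc(C)cc1)=[N+:7]=[N-:5]` and a nitro group in `C[C:6](/[CH:3]=[N:1]/c1ccc([N+](=O)[O-])cc1)=[N+:7]=[N-:5]`. In `C[C:6](/[CH:3]=[N:1]/c1ccncc1)=[N+:7]=[N-:5]` N1 holds a pyridine ring, with the ring nitrogen in that opposite place. In `C[C:6](/[CH:3]=[N:1]/C(C)(C)C)=[N+:7]=[N-:5]` N1 is bonded to a carbon that carries three methyl groups, and no ring is attached at all.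

That leaves several open questions. How high is the barrier in each member? Does the reaction energy change from member to member along with it? And at the transition state, how far apart are N1 and N5, and what charge sits on each of them?

A word first on how energies are counted: barriers are counted from the minimum at the reactant end of the path; unless something else is named they are given in electronic energy, in the gas phase, at ωB97M-V/def2-TZVP//B3LYP-D3(BJ)/def2-SVP. For our example chain, the calculation gives a barrier for the 4-methoxyphenyl member of 8.8 kcal/mol in electronic energy above the minimum at the reactant end of the path at ωB97M-V/def2-TZVP//B3LYP-D3(BJ)/def2-SVP in the gas phase. Setting the carbon group beside the pyridine ring, the barrier in electronic energy above the minimum at the reactant end of the path at ωB97M-V/def2-TZVP//B3LYP-D3(BJ)/def2-SVP in the gas phase for the tert-butyl member, 8.0 kcal/mol, is lower than that for the 4-pyridyl member, 9.1 kcal/mol. Among the two benzene rings still open, the barrier in electronic energy above the minimum at the reactant end of the path at ωB97M-V/def2-TZVP//B3LYP-D3(BJ)/def2-SVP in the gas phase for the 4-nitrophenyl member, 9.3 kcal/mol, and that for the 4-methylphenyl member, 8.8 kcal/mol, are about the same. Across the five members, the barriers span a range of 1.3 kcal/mol between the lowest and the highest value of the barrier in electronic energy above the minimum at the reactant end of the path at ωB97M-V/def2-TZVP//B3LYP-D3(BJ)/def2-SVP in the gas phase in the series.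

Now the reaction energy, the first quantity to set beside those barriers. The same bonds change in all five, and the ring that results differs only in the group on N1. In rising order of the reaction energy in electronic energy between the minima at the two ends of the path at ωB97M-V/def2-TZVP//B3LYP-D3(BJ)/def2-SVP in the gas phase: the tert-butyl member, -31.1 kcal/mol; the 4-methoxyphenyl member, -27.0 kcal/mol, and the 4-methylphenyl member, -26.7 kcal/mol, about the same; the 4-pyridyl member, -24.6 kcal/mol, and the 4-nitrophenyl member, -23.7 kcal/mol, about the same.

The remaining questions concern the transition state, and two terms need fixing for them: by bond order is meant the Wiberg bond order in the IAO basis, by charge the IAO charge, at B3LYP-D3(BJ)/def2-SVP. How far has the new bond come at that point? The transition state is early in all five members.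

What distance separates the two atoms of the new bond? Keeping the members in the sequence just given, the optimised structures have N1-N5 at 2.33 Å at the transition state of the tert-butyl member, N1-N5 at 2.30 Å at the transition state of the 4-methoxyphenyl member and N1-N5 at 2.31 Å at the transition state of the 4-methylphenyl member. The remaining two structures have N1-N5 at 2.28 Å at the transition state of the 4-pyridyl member and N1-N5 at 2.27 Å at the transition state of the 4-nitrophenyl member.

Next, the charge on the atom that bore the formal negative charge in the drawing. In the same sequence, the computed structures carry N5 with a charge of -0.07 e at the transition state of the tert-butyl member, N5 with a charge of -0.05 e at the transition state of the 4-methoxyphenyl member and N5 with a charge of -0.04 e at the transition state of the 4-methylphenyl member. The other two carry N5 with a charge of -0.03 e at the transition state of the 4-pyridyl member and N5 with a charge of -0.02 e at the transition state of the 4-nitrophenyl member.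

Last comes the atom that holds the varied group. Again in that sequence, the calculation has N1 with a charge of -0.28 e at the transition state of the tert-butyl member, N1 with a charge of -0.26 e at the transition state of the 4-methoxyphenyl member and N1 with a charge of -0.27 e at the transition state of the 4-methylphenyl member. The final pair has N1 with a charge of -0.27 e at the transition state of the 4-pyridyl member and N1 with a charge of -0.27 e at the transition state of the 4-nitrophenyl member.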